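A: Start with the drawing. The nitro member is `C[C:6](=O)[O:9]/[CH:8]=[C:5](/[N+](=O)[O-])[C:2](C)=[O:3]>>C[C:6](=O)[O:3]/[C:2](C)=[C:5](/[N+](=O)[O-])[CH:8]=[O:9]`, and the cyanomethyl member is `C[C:6](=O)[O:9]/[CH:8]=[C:5](/CC#N)[C:2](C)=[O:3]>>C[C:6](=O)[O:3]/[C:2](C)=[C:5](/CC#N)[CH:8]=[O:9]`. In both, the acetyl carbon C6 sits on O9, O9 sits on C8, and the ketone oxygen O3 sits on C2.

B: Where do the two differ?

A: On C5 alone, which carries a nitro group in one member and a cyanomethyl group in the other. C5 is bonded to C2 and to C8 and holds neither reacting oxygen. The nitrogen of the nitro group sits on C5 itself, whereas a saturated carbon stands between C5 and the cyano group.

B: And the bonds that change?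

A: O3-C6 forms and O9-C6 breaks. C5-C8 and C2-O3 drop to single bonds, and C2-C5 and C8-O9 rise to double bonds.

B: What would one expect from the structures alone?

A: The forecaster pictured the chain from O9 to O3 as a delocalised enolate anion at the transition state. It reasoned that the barrier should depend on how well the group on C5 stabilises that negative charge. The forecaster judged that the cyano group could not conjugate with the chain and would act through induction alone. The forecaster expected direct conjugation of the nitro group to stabilise the charge strongly. The forecaster concluded that the nitro member would have the lower barrier, and it guessed a figure for the gap.

B: And the calculation?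

A: In the calculation, barriers are counted from the reactant at its lowest located minimum; unless something else is named they are given in electronic energy, in the gas phase, at ωB97M-V/def2-TZVP//B3LYP-D3(BJ)/def2-SVP. The blind forecast that the nitro member would have the lower barrier holds: the barrier in electronic energy above the reactant at its lowest located minimum at ωB97M-V/def2-TZVP//B3LYP-D3(BJ)/def2-SVP in the gas phase for the nitro member, 13.3 kcal/mol, is lower than that for the cyanomethyl member, 20.0 kcal/mol. On the margin, the blind forecast of 2.0 kcal/mol for the gap by which the nitro member would lie below the other, both barriers taken in electronic energy above the reactant at its lowest located minimum at ωB97M-V/def2-TZVP//B3LYP-D3(BJ)/def2-SVP in the gas phase, came out 4.7 kcal/mol too small.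

B: Set the two members side by side once more, from one group to the other.

A: Going from the cyanomethyl group to the nitro group, the barrier in electronic energy above the reactant at its lowest located minimum at ωB97M-V/def2-TZVP//B3LYP-D3(BJ)/def2-SVP in the gas phase of the nitro member lies 6.7 kcal/mol below that of the cyanomethyl member.

B: Now the transition states. The group stands on C5, and the bond to ask about next is O3-C6, the one that forms.

A: In the optimised structures, O3-C6 at the transition state of the nitro member, 1.80 Å, is longer than that bond at the transition state of the cyanomethyl member, 1.76 Å.

B: And O9-C6, the one that breaks? How far have the bonds come?

A: The bond orders are of Wiberg's kind, in the IAO basis, at B3LYP-D3(BJ)/def2-SVP. The two members are about the same in the O9-C6 distance, the mean share of their change in bond order that the two forming and breaking bonds have made and the synchronicity, all at the transition state.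

B: Within each member, how do the two bonds compare?

A: O3-C6 at the transition state of the nitro member, 1.80 Å, and O9-C6, 1.80 Å, are about the same. Turning to the other member, O3-C6 at the transition state of the cyanomethyl member, 1.76 Å, and O9-C6, 1.78 Å, are about the same.

B: Where along the path do the two saddle points stand?

A: The transition state is central in both members.

B: Where does the step end?

A: The calculation finds that the reaction energy in electronic energy between the separate, relaxed molecules of the two sides at ωB97M-V/def2-TZVP//B3LYP-D3(BJ)/def2-SVP in the gas phase for the cyanomethyl member, 3.8 kcal/mol, is higher than that for the nitro member, 2.2 kcal/mol.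

B: And with the energies taken at the level of the geometries?

A: There, the barrier in electronic energy above the reactant at its lowest located minimum at B3LYP-D3(BJ)/def2-SVP in the gas phase for the cyanomethyl member, 18.0 kcal/mol, is higher than that for the nitro member, 10.0 kcal/mol.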